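`C[CH:4]([OH:6])[NH:1][C:7](=O)O`

Bonds to sort out: C7-O6 forms, N1-C7 breaks, C4-O6 breaks. I start from `C[CH:4]([OH:6])[NH:1][C:7](=O)O`. C4 carries a methyl group, the hydroxyl oxygen O6 and the nitrogen N1. N1 in turn holds the carboxyl carbon C7. I commit to that connectivity and move on.

Now the products. One is `[H]/[N:1]=[CH:4]/C`, the other is `O=[C:7](O)[OH:6]`. O6 keeps its hydrogen and ends up on C7. C4-N1 rises to a double bond. So the hydroxyl group leaves one carbon and lands on the other, and the nitrogen lets go of the carboxyl carbon.

Which atoms take part? N1, C4, O6 and C7. At the saddle point these four reacting atoms form a ring of four atoms. I note that and go on.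

What is open now? How high is the climb to this saddle point? Where does the product side lie against the reactant side? How much does each number move when I change the level and keep the structures? I need a convention here: unless something else is named, an energy here is an electronic energy at B3LYP-D3(BJ)/def2-SVP in the gas phase, and a barrier is counted from the minimum at the reactant end of the path.

I begin with the level that found the structures. For the climb the calculation gives a barrier of 63.6 kcal/mol in electronic energy above the minimum at the reactant end of the path at B3LYP-D3(BJ)/def2-SVP in the gas phase. For the two ends it gives a reaction energy of 2.8 kcal/mol in electronic energy between the minima at the two ends of the path at B3LYP-D3(BJ)/def2-SVP in the gas phase.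

Next level by name. Here the calculation gives a barrier of 67.7 kcal/mol in electronic energy above the minimum at the reactant end of the path at M06-2X/def2-TZVP//B3LYP-D3(BJ)/def2-SVP in the gas phase. As for the shift, going from B3LYP-D3(BJ)/def2-SVP to M06-2X/def2-TZVP//B3LYP-D3(BJ)/def2-SVP, in electronic energy in the gas phase, raises the barrier, counted from the minimum at the reactant end of the path, by 4.1 kcal/mol. For the two ends the calculation gives a reaction energy of 5.2 kcal/mol in electronic energy between the minima at the two ends of the path at M06-2X/def2-TZVP//B3LYP-D3(BJ)/def2-SVP in the gas phase.

One level remains. For the climb the calculation gives a barrier of 64.3 kcal/mol in electronic energy above the minimum at the reactant end of the path at ωB97M-V/def2-TZVP//B3LYP-D3(BJ)/def2-SVP in the gas phase. The two ends come with a reaction energy of 4.2 kcal/mol in electronic energy between the minima at the two ends of the path at ωB97M-V/def2-TZVP//B3LYP-D3(BJ)/def2-SVP in the gas phase. As for the shift, going from B3LYP-D3(BJ)/def2-SVP to ωB97M-V/def2-TZVP//B3LYP-D3(BJ)/def2-SVP, in electronic energy in the gas phase, moves the barrier, counted from the minimum at the reactant end of the path, by 0.7 kcal/mol, which counts as about the same.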